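What the forecaster could see was the drawn reaction, the list of bonds that change, the level and the medium. What it could not see was any number of the calculation. The reaction as drawn is `C[C@H:4]1[CH:3]=[C:1](c2cc(F)cc(F)c2)[CH2:8][C:5]1=[O:6]>>C/[CH:4]=[CH:3]/[C:1](c1cc(F)cc(F)c1)=[CH2:8].[C-:5]#[O+:6]`. As drawn, from left to right, this step is a cheletropic loss of carbon monoxide from a cyclic ketone to a diene.

The structures can be read directly. The ketone is a five-membered ring made of C1, C3, C4, C5 and C8. C5 is the carbonyl carbon, bonded to O6 and to both C4 and C8. C3 and C1 share the ring double bond. C4 bears a methyl group, C1 bears the difluorinated aryl ring, and C8 is a bare methylene. Across the step C4-C5 and C8-C5 break, and C5 departs with O6. C4-C3 and C1-C8 rise to double bonds, while C3-C1 drops to a single bond.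

The forecaster reasoned that the barrier would be paid by stretching two strong carbon-carbon single bonds. It thought the growing pi system would repay only part of that price. The forecaster expected the aryl group on C1 to help through conjugation in the forming diene. It also expected the methyl group on C4 to give slight support to the developing pi character at that carbon. The forecaster judged that these two effects would trim the cost expected for a simple ring of this type.

The forecaster reasoned that the two breaking bonds should stretch unequally. It argued that the secondary carbon C4 would support developing radical or allylic character better than the bare methylene C8. The forecaster concluded that C4-C5 should be the longer of the two at the transition state. It expected both bonds to be clearly broken beyond a normal single bond. On the position of the transition state, the forecaster expected bond breaking to be balanced by diene conjugation and by the carbon-oxygen triple bond forming in the departing fragment. It concluded that the transition state should sit roughly midway along the path.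

Now the calculation. In it, the path has a single stage, and the saddle point carries a single imaginary frequency of 494i cm-1. The two ring bonds to the carbonyl carbon begin at a C4-C5 distance of 1.54 Å at the reactant end of the path and a C8-C5 distance of 1.53 Å. At the saddle point the optimised structure has a C4-C5 distance of 2.19 Å at the transition state. The forecast of 2.25 Å for C4-C5 was 0.06 Å too long, which counts as a hit. The second ring bond to C5 stands at a C8-C5 distance of 2.05 Å. The forecast of 2.05 Å for C8-C5 was exactly right, which counts as a hit. Turning to the motion across the saddle point, C4-C5 makes up 34% of the stretching of the two breaking bonds in the imaginary mode, while C8-C5 makes up 66% of the stretching of the two breaking bonds in the imaginary mode.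

Bond orders are Wiberg bond orders in the IAO basis and charges are IAO charges, at B3LYP-D3(BJ)/def2-SVP. How far have the bonds come at the saddle point? The two breaking bonds show a C4-C5 bond order of 0.36 at the transition state and a C8-C5 bond order of 0.45. Within the carbon chain of the emerging diene the calculation has a C4-C3 bond order of 1.43, a C1-C8 bond order of 1.35 and a C3-C1 bond order of 1.37. The bond between the departing atoms stands at a C5-O6 bond order of 2.25. The charge on the carbonyl carbon goes from 0.39 e on C5 at the reactant end of the path to 0.20 e on C5 at the transition state. At one ring end the values are -0.15 e on C4 at the reactant end of the path and -0.10 e on C4 at the transition state, and at the other they are -0.31 e on C8 at the reactant end of the path and -0.27 e on C8 at the transition state. In terms of progress, C4-C5 stands at 62% of its change in bond order, and C8-C5 stands at 54% of its change in bond order. On average the two breaking bonds stand at 58% of their change in bond order. The blind forecast that the transition state would be central holds: this is a central transition state.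

That leaves the energy of the step. Unless something else is named, an energy here is an electronic energy at ωB97M-V/def2-TZVP on geometries from B3LYP-D3(BJ)/def2-SVP in the gas phase, and a barrier is counted from the minimum at the reactant end of the path. Between the two ends of the path the calculation places a reaction energy in electronic energy between the minima at the two ends of the path at ωB97M-V/def2-TZVP//B3LYP-D3(BJ)/def2-SVP in the gas phase that comes to 24.1 kcal/mol. For the continuum models, going from the gas phase to a conductor-like polarizable continuum model of toluene at B3LYP-D3(BJ)/def2-SVP, in electronic energy, raises the barrier, counted from the reactant at its lowest located minimum, by 1.2 kcal/mol. Going from the gas phase to a conductor-like polarizable continuum model of acetonitrile at B3LYP-D3(BJ)/def2-SVP, in electronic energy, raises the barrier, counted from the reactant at its lowest located minimum, by 2.2 kcal/mol. On the height of the saddle point itself, keeping the structures of the saddle point and of the minima on both sides as B3LYP-D3(BJ)/def2-SVP gave them, the barrier in electronic energy above the minimum at the reactant end of the path in the gas phase is 52.7 kcal/mol at B3LYP-D3(BJ)/def2-SVP, 50.6 kcal/mol at B3LYP-D3(BJ)/6-31G(d), 52.2 kcal/mol at M06-2X/6-311+G(d,p), 54.1 kcal/mol at M06-2X/6-31G(d) and 54.6 kcal/mol at ωB97M-V/def2-TZVP. The blind forecast of 46.0 kcal/mol for the barrier in electronic energy above the minimum at the reactant end of the path at ωB97M-V/def2-TZVP//B3LYP-D3(BJ)/def2-SVP in the gas phase was 8.6 kcal/mol too low.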